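Look at the reaction as drawn, with the two molecules on the left and the one on the right: `O=[C:1]=[CH:4]Br.CC(C)(C)C[CH:2]=[O:5]>>CC(C)(C)C[C@@H:2]1[C@@H:4](Br)[C:1](=O)[O:5]1`. As drawn, from left to right, this step is a [2+2] cycloaddition of a ketene with a carbonyl compound to a beta-lactone. Start with the ketene, `O=[C:1]=[CH:4]Br`. What sits on its reacting atoms? C1 stands between two double bonds, one to an oxygen that carries no label and one to C4, and it bears no further group. C4 bears a bromine and a hydrogen. Now turn to the aldehyde, `CC(C)(C)C[CH:2]=[O:5]`. C2 is its carbonyl carbon, double-bonded to O5, and it bears a hydrogen and a methylene group. A tert-butyl group sits on that methylene group, one carbon away from C2. Which bonds change? Two bonds form, and each joins one molecule to the other. C4-C2 is a new bond between the bromine-bearing carbon of the ketene and the carbonyl carbon of the aldehyde. C1-O5 is a new bond between the other ketene carbon and the aldehyde oxygen. And what becomes of the double bonds between those atoms? C4-C1 drops to a single bond, and C2-O5 drops to a single bond. The oxygen without a label stays double-bonded to C1 on both sides of the arrow. What do you have on the right, then? A new four-membered ring made of C1, C4, C2 and O5. In it, C1 bears the carbonyl oxygen, C4 bears the bromine and a hydrogen, and C2 bears a hydrogen and the side chain with the tert-butyl group. Both barriers count from the separated molecules, at B3LYP-D3(BJ)/def2-SVP in the gas phase, with geometries and harmonic frequencies of that level; in this class two molecules meet at the saddle point. The energy that vibrations keep at absolute zero, the zero-point energy, differs between starting point and saddle point: that difference is added. 12.4 kcal/mol in electronic energy, 14.1 kcal/mol with zero-point energy: a correction of +1.7 kcal/mol. 380 reactions counted for the class: a median correction of +1.6 kcal/mol, four in five between +1.2 kcal/mol and +1.9 kcal/mol. For a further reaction of the class: its electronic barrier plus 1.6 kcal/mol, margin 0.4 kcal/mol: enough in at least four of five counted reactions. This reaction's own sum, 14.0 kcal/mol, misses the computed 14.1 kcal/mol by 0.1 kcal/mol: inside the margin.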